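Question: how does `C#COC(=O)NN` give off carbon dioxide and turn into `C#CNN`, in what sequence do the bonds change, and how high is the barrier?

The answer begins with the structures as drawn. In the labelled reactant `C#[C:5][O:9][C:6](=O)[NH:1]N` the carbonyl carbon C6 carries three neighbours: a carbonyl oxygen, the oxygen O9 and the nitrogen N1. N1 bears one hydrogen and an amino group. O9 links C6 to C5, and C5 is one end of a terminal carbon-carbon triple bond. The products are `O=[C:6]=[O:9]` and `C#[C:5][NH:1]N`. Comparing the two sides, N1-C5 forms, O9-C5 breaks and N1-C6 breaks, while C6 and O9 leave in the same fragment. The reacting atoms N1, C6, O9 and C5 make up a ring of four atoms at the transition state.

What would one expect from these structures alone? The forecaster reasoned that a four-centre arrangement gives poor orbital overlap, so the barrier should be high despite the release of a very stable small molecule. It reasoned that C5 should be open to attack by the lone pair of N1. The forecaster thought that the amino group on N1 would help that attack slightly, while the conjugation of N1 with the carbonyl group would have to be given up at a cost. The forecaster pictured the new nitrogen-carbon bond as the opening event, and it expected the carbon-oxygen cleavage and the departure of the carbonyl unit to come afterwards. That should give a single saddle point with two recognisable stages. Because formation would run ahead of cleavage, the forecaster expected a transition state near the middle of the path.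

Now the path itself. On conventions, the level is B3LYP-D3(BJ)/def2-SVP in the gas phase and the energies are given in electronic energy, unless something else is named; a barrier is counted from the minimum at the reactant end of the path. Further, charges are IAO charges and bond orders are Wiberg bond orders in the IAO basis.

Look at the reactant end, at the distance between N1 and C5 and at the two bonds that are to be given up: 1% into the stretch of the path in which the bonds change, the electronic energy at B3LYP-D3(BJ)/def2-SVP in the gas phase stands at 11.7 kcal/mol above the minimum at the reactant end of the path; N1-C5 is 2.56 Å long (bond order 0.01), O9-C5 is 1.31 Å long (1.12), N1-C6 is 1.41 Å long (1.05).

The next thing to ask is where the top of the profile lies and what it costs. In the calculation the transition state comes at 46% of the stretch of the path in which the bonds change. The climb to it comes out as a barrier of 49.2 kcal/mol in electronic energy above the minimum at the reactant end of the path at B3LYP-D3(BJ)/def2-SVP in the gas phase. A single-point energy on the same geometry yields a barrier of 46.3 kcal/mol in electronic energy above the minimum at the reactant end of the path at ωB97M-V/def2-TZVP//B3LYP-D3(BJ)/def2-SVP in the gas phase. On the height, the blind forecast of 48.0 kcal/mol for the barrier in electronic energy above the minimum at the reactant end of the path at B3LYP-D3(BJ)/def2-SVP in the gas phase came out 1.2 kcal/mol too low, which counts as a hit. Regarding the place of the saddle point: the blind forecast that the transition state would be central does not hold: judged by how far the bond changes have come, the transition state is early.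

How do the three bonds stand relative to each other at the top? There, at the transition state, N1-C5 is further along than O9-C5. For the two bonds that are given up, at the transition state, N1-C6 and O9-C5 are about equally far along.

Beyond the saddle point, the thing to watch is the separation of carbon dioxide from the new ethynyl hydrazine. Close to the product end, 98% into the stretch of the path in which the bonds change, the electronic energy at B3LYP-D3(BJ)/def2-SVP in the gas phase stands at 0.8 kcal/mol below the minimum at the reactant end of the path; N1-C5 is 1.36 Å long (bond order 1.13), O9-C5 is 2.41 Å long (0.01), N1-C6 is 2.12 Å long (0.15).

What remains is the sequence over the whole path. For the two bonds at nitrogen, along the path N1-C5 changes before N1-C6. The blind forecast that N1-C5 would change before O9-C5 along the path stays open: the calculation does not settle it. As to the number of stages, the forecast that the path would run in two stages does not hold: along the path the bonds change in one stage.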